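On the left of the arrow stand three molecules, on the right two: `n1cc(c(NNC(/[CH:7]=[CH:6]/c2ccccc2)=O)c(c1)Cl)Cl.[CH:5]1C[CH:4]=[CH:8][CH:9]=1.FC(F)(c1cc(cc(c1)NC(=S)Nc1cc(cc(C(F)(F)F)c1)C(F)(F)F)C(F)(F)F)F>>[CH:8]1[C@H:4]2C[C@H:5]([C@H:7]([C@@H:6]2c2ccccc2)C(NNc2c(cncc2Cl)Cl)=O)[CH:9]=1.c1c(cc(cc1C(F)(F)F)C(F)(F)F)NC(=S)Nc1cc(cc(C(F)(F)F)c1)C(F)(F)F`. The substrate carries a carbonyl group on C7, C7 is double-bonded to C6, and C6 bears a phenyl ring. The cyclopentadiene has C4 double-bonded to C8 and C9 double-bonded to C5, with a single bond between C8 and C9. The diaryl thiourea has two nitrogen-hydrogen groups and four trifluoromethyl groups, and it is drawn unchanged on both sides.

In the product C6-C4 and C7-C5 are new bonds. C7-C6, C4-C8 and C9-C5 each drop to a single bond, and C8-C9 rises to a double bond.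

In kind, the step is a Diels-Alder reaction of an unsaturated carbonyl compound with a thiourea beside it.

What would someone make of this step from the drawings? The forecaster saw the structures, the bonds that change, the method and what was asked, but no number.

How high should the barrier be? The forecaster reasoned that the thiourea would bind the amide carbonyl oxygen and draw electron density out of the alkene. The forecaster judged that an amide-type carbonyl would be a weaker acceptor than a ketone or an ester. The phenyl group on C6 should lose part of its conjugation with the alkene at the transition state, and it should hinder the approach as well. The forecaster reasoned that binding of the thiourea would offset part of that penalty. The forecaster assumed that attractions between the partners would be gained in the reference structure and would give the barrier no help.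

How long should the two new bonds be at the transition state? The forecaster reasoned that the carbonyl group would make C6 the electrophilic beta position. C6-C4 should then be the shorter of the two and C7-C5 the longer. The forecaster thought that the phenyl group would oppose this somewhat by hindering approach at C6. The gap between the two lengths should therefore stay moderate.

Now the calculation. A neural network potential named OrbMol v2 provided energies and coordinates. The potential approximates ωB97M-V/def2-TZVPD. A small network trained on similar steps at the potential's target DFT level corrected both geometries and energies. Numbers mean gas-phase electronic energy, measured from the reactant-side minimum; at the reactant end the molecules lie together as a single complex.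

How high does the barrier lie, then? The step comes with a barrier of 17.9 kcal/mol. The blind guess of 20.0 kcal/mol for the barrier was 2.1 kcal/mol too high. The start is one located arrangement of the partners, in one conformer, which need not be the lowest.

What does the whole step yield in energy? The drawn step has an energy of reaction of -19.6 kcal/mol from the first minimum to the last, the products staying together as one complex.

What do the new bonds look like once made? The product shows a C6-C4 length of 1.57 Å at the end of the path and C7-C5 measuring 1.57 Å at the end of the path.

GFN2-xTB gave the bond orders, of Wiberg's kind. How far have the bonds changed at the saddle point? The two new bonds show a C6-C4 bond order of 0.39 in the transition state and a C7-C5 bond order of 0.28. Between the alkene carbons stands a C7-C6 bond order of 1.39. The diene carbons carry a C4-C8 bond order of 1.41, a C8-C9 bond order of 1.42 and a C9-C5 bond order of 1.46.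

And the lengths of the new bonds at the saddle point? The structure has C6-C4 at 2.09 Å at the saddle. The guess of 2.12 Å for C6-C4 was 0.03 Å too long. The other new bond shows a C7-C5 distance of 2.28 Å in the transition structure. The forecast of 2.36 Å for C7-C5 came out 0.08 Å too long. A hydrogen bond that is not drawn joins a hydrogen on nitrogen of the diaryl thiourea to a carbonyl oxygen at all three points. The drawing leaves out a hydrogen bond from another hydrogen on nitrogen of the diaryl thiourea to a carbonyl oxygen, present at the saddle point and at the end. The carbonyl group on the alkene lies under the diene (endo), and the other approach is not told here.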